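Here is the step we read today, class, and you get the drawing and nothing else: `C1CC1[N+:6](=[CH2:9])[O-:1].C[C:2]#[C:5]c1ccccc1F>>C[C:2]1=[C:5](c2ccccc2F)[O:1][N:6](C2CC2)[CH2:9]1`. The forecaster judged the alkyne to be neither strongly electron-poor nor activated. Look at what sits on it: C2 carries a methyl group and C5 an ortho-fluorophenyl group. The other molecule has O1 and C9 as its two ends, with N6 between them and a cyclopropyl group on N6. Two new bonds must form, C9-C2 and O1-C5, and the drawn product holds them in a ring of five atoms.

So what barrier would you write down? The forecaster reasoned that this alkyne should need somewhat more than a terminal or electron-deficient one. How far along should the transition state lie? The forecaster reasoned that trading two pi bonds for two sigma bonds and a ring should make the step strongly exothermic. It concluded that the transition state should be early, with both forming bonds still long. And which bond should be ahead? The forecaster expected C9-C2 to be the more advanced one. It reasoned that C9 should be the more nucleophilic terminus toward the less conjugated alkyne carbon, but that premise is mistaken: in a nitrone like this one, the more nucleophilic end is the oxygen. The forecaster expected O1-C5 to lag because the aryl group should shield C5 and because, by the same mistake, it took the oxygen for the less nucleophilic end. It concluded that the C9-C2 distance should be the shorter of the two.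

Now to the calculation. As drawn, from left to right, this step is a 1,3-dipolar cycloaddition of a nitrone to an alkyne. Partner A is `[CH2:9]=[N+:6]([O-:1])C1CC1`, which bears O1, N6 and C9, and partner B is `C[C:2]#[C:5]c1ccccc1F`, which bears C2 and C5.

How high is the climb, then? What follows is electronic energy at ωB97M-V/def2-TZVP on geometries from B3LYP-D3(BJ)/def2-SVP in the gas phase, with each barrier counted from the separated molecules, wherever nothing else is named. A first figure for that climb is an 8.9 kcal/mol barrier above the separated molecules, in electronic energy at B3LYP-D3(BJ)/def2-SVP in the gas phase. What goes into it? The 12.7 kcal/mol of electronic energy to distort partner A, the 11.8 kcal/mol of electronic energy to distort partner B and the electronic interaction energy of -15.6 kcal/mol between them add up to the barrier of 8.9 kcal/mol in electronic energy above the separated molecules at B3LYP-D3(BJ)/def2-SVP in the gas phase. The electronic distortion energy of partner A at B3LYP-D3(BJ)/def2-SVP in the gas phase, 12.7 kcal/mol, and that of partner B, 11.8 kcal/mol, are about the same. The second figure for the climb is a 15.1 kcal/mol barrier above the separated molecules, in electronic energy at ωB97M-V/def2-TZVP//B3LYP-D3(BJ)/def2-SVP in the gas phase. The blind forecast of 17.0 kcal/mol for the barrier in electronic energy above the separated molecules at ωB97M-V/def2-TZVP//B3LYP-D3(BJ)/def2-SVP in the gas phase proved 1.9 kcal/mol too high, which counts as a hit.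

And where does the path end? Over the whole step the calculation gives a -48.6 kcal/mol reaction energy between the separate, relaxed molecules of the two sides, in electronic energy at ωB97M-V/def2-TZVP//B3LYP-D3(BJ)/def2-SVP in the gas phase.

Turn now to the saddle point. The optimised structure has C9-C2 at 2.07 Å at the transition state. The forecast of 2.15 Å for C9-C2 proved 0.08 Å too long, which counts as a hit. And the oxygen end? In the same structure you read O1-C5 at 2.29 Å. The forecast of 2.30 Å for O1-C5 proved 0.01 Å too long, which counts as a hit. The finished ring has C9-C2 at 1.51 Å at the product end of the path and O1-C5 at 1.38 Å.

Lengths are one ruler, and there are others. The bond orders are of Wiberg's kind, in the IAO basis and the charges are IAO charges, at B3LYP-D3(BJ)/def2-SVP. Which pair of frontier orbitals lies closer? The gap from the HOMO of partner B to the LUMO of partner A at B3LYP-D3(BJ)/def2-SVP, 5.6 eV, is larger than the gap from the HOMO of partner A to the LUMO of partner B at B3LYP-D3(BJ)/def2-SVP, 5.1 eV. What has happened to the charge by the saddle point? Partner A has given up 0.03 e of charge at the transition state, and partner B has taken up 0.03 e of charge at the transition state.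

Look next at the bonds of the old framework. In the computed structure you find C9-N6 with a bond order of 1.34 at the transition state, C2-C5 with a bond order of 2.36 and N6-O1 with a bond order of 1.26. How far have the two new bonds come? C9-C2 stands at 41% of its change in bond order, and O1-C5 stands at 23% of its change in bond order. On average the two forming bonds stand at 32% of their change in bond order. The blind forecast that the transition state would be early holds: the saddle point is early.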